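`N#Cc1cccc([C:4]#[N+:1][N-:6][CH:3]=[CH2:2])c1`

Which bonds have to be made and which broken among the atoms C4, N1, N6, C3 and C2 in `N#Cc1cccc([C:4]#[N+:1][N-:6][CH:3]=[CH2:2])c1>>N#Cc1cccc([C:4]2=[N:1][N:6]=[CH:3][CH2:2]2)c1`?

As drawn, from left to right, this step is a 1,5-electrocyclisation of an N-vinyl nitrile imine.

One bond has to be made: C4-C2. None of the bonds between these atoms breaks outright, and each of the other changes is a change of bond order.

What does the reactant look like around these atoms? The five atoms form an open chain in the order C4, N1, N6, C3, C2. C4 and N1 are joined by a triple bond, and N1 carries a positive formal charge. N6 carries a negative formal charge and no hydrogen, and it links N1 to the vinyl group. In that vinyl group, C3 bears one hydrogen and C2 is a terminal methylene with two.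

What stands at the far side of C4? C4 carries a benzene ring, and that ring has a cyano group in the meta position. The triple bond of this cyano group is absent from the bonds that change.

How do the bonds within the chain change? C4 and C2 are the two ends of the chain, so the new bond closes a ring. C3-C2 drops to a single bond, and N6-C3 rises to a double bond. C4-N1, a triple bond in the reactant, is a double bond in the product. N6-N1 is drawn as a single bond on both sides. No hydrogen changes its atom.

What is new in the product `N#Cc1cccc([C:4]2=[N:1][N:6]=[CH:3][CH2:2]2)c1`? It holds a five-membered ring of C4, N1, N6, C3 and C2, and it carries no formal charge. The ring bears the cyanophenyl group at C4, and C2 is now a ring methylene.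

Both barriers count from the reactant at its lowest located minimum, at B3LYP-D3(BJ)/def2-SVP, with geometries and harmonic frequencies of that level, as an ideal gas at 298.15 K and 1 atm; in this class one molecule passes through the saddle point. Added here are the changes in zero-point energy and thermal enthalpy and the entropy term, which is minus the temperature times the change in entropy. This reaction's barrier: 17.6 kcal/mol in electronic energy, 18.5 kcal/mol in free energy; the correction is +0.9 kcal/mol. By itself the entropy term is +2.3 kcal/mol: on one molecule's way to the saddle point, translation and nearly all rotation stay as they were. 99 reactions counted for the class: a median correction of +0.7 kcal/mol, four in five between -0.1 kcal/mol and +1.2 kcal/mol; here it lies inside that range. Among these reactions a correction of +0.7 kcal/mol brought the electronic barrier to the one in free energy, within a margin of 0.8 kcal/mol, in at least four cases in five. Here: 18.3 kcal/mol by the sum, 18.5 kcal/mol by the calculation: 0.2 kcal/mol apart, inside the margin.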